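Can you walk me through how this azide and this alkyne become one ring?

Gladly, and we can take it slowly. We begin at the reactant end of the path, on the left side of the arrow, where every bond is still as drawn: `Clc1cccc([N:3]=[N+:2]=[N-:1])c1.c1coc([C:7]#[CH:8])c1>>Clc1cccc(-[n:3]2[n:2][n:1][c:7](-c3ccco3)[cH:8]2)c1`

Read the left side with care. In the azide, three nitrogen atoms stand in a chain. N3 is bonded to a carbon of the benzene ring that carries the chlorine, N2 in the middle bears the formal positive charge, and N1 at the open end bears the formal negative charge. In the alkyne, C7 and C8 share the triple bond. C7 carries the furan ring, and C8 carries the terminal hydrogen.

Now read the right side. N3 keeps its benzene ring, C7 keeps its furan ring, and C8 keeps its hydrogen. Two bonds form: N3-C8 and N1-C7. Trace the labels from N3 through N2, N1, C7 and C8 and you arrive back at N3, so the chain has closed on itself. The ring that stands on the right side of the arrow has five members.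

The step drawn here, read from left to right, is a 1,3-dipolar cycloaddition of an azide to an alkyne.

Two conventions will carry us along the path. The setting, unless another is named: electronic energy, B3LYP-D3(BJ)/def2-SVP, the gas phase, with a barrier measured from the complex of the two partners. Also, the bond orders are of Wiberg's kind, in the IAO basis and the charges are IAO charges.

Keep your eye on the two pairs of atoms that have to become bonded, N3 with C8 and N1 with C7. Once 25% of the stretch of the path in which the bonds change lies behind, the electronic energy at B3LYP-D3(BJ)/def2-SVP in the gas phase has come to 18.2 kcal/mol above the complex of the two partners; N3-C8 measures 2.24 Å (bond order 0.21), N1-C7 measures 2.29 Å (0.21).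

Where does the transition state lie? The transition state is reached at 31% of the stretch of the path in which the bonds change.

How high does it stand? The calculation gives an 18.6 kcal/mol barrier in electronic energy above the complex of the two partners at B3LYP-D3(BJ)/def2-SVP in the gas phase. Beside that stands a 22.5 kcal/mol barrier in electronic energy above the complex of the two partners at ωB97M-V/def2-TZVP//B3LYP-D3(BJ)/def2-SVP in the gas phase.

How far have the two forming bonds come at the transition state? At the transition state the two forming bonds stand, on average, at 22% of their change in bond order; under 40% counts as early and over 60% as late, so it is early; the per cent of the stretch measures something else, the place on the way. The path has a single stage.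

Now stay with N3-C8 and N1-C7, the two bonds that the left side of the arrow lacks: once 97% of the stretch of the path in which the bonds change lies behind, the electronic energy at B3LYP-D3(BJ)/def2-SVP in the gas phase has come to 43.5 kcal/mol below the complex of the two partners; N3-C8 measures 1.47 Å (bond order 1.15), N1-C7 measures 1.43 Å (1.20). At 97% of that stretch the path is not yet at its end: the energy there lies 23.6 kcal/mol above the minimum at the product end of the path. For the whole step there is a -67.1 kcal/mol reaction energy in electronic energy between the minima at the two ends of the path at B3LYP-D3(BJ)/def2-SVP in the gas phase.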